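`[CuH:4]<-1<-2(<-[CH2:1]=[CH:5]1COc1ccccc1/C=C1/C(=NN(c3cc(Cl)ccc3)C1=O)C)<-[P:3](C(C)C)(CC[P]2(C(C)C)C(C)C)C(C)C`

A: The organic partner is a terminal alkene, held side-on by Cu4 through C1 and C5, with an aryloxymethyl group on C5: `[CuH:4]<-1<-2(<-[CH2:1]=[CH:5]1COc1ccccc1/C=C1/C(=NN(c3cc(Cl)ccc3)C1=O)C)<-[P:3](C(C)C)(CC[P]2(C(C)C)C(C)C)C(C)C>>[Cu:4]<-1([C@H:5]([CH3:1])COc2ccccc2/C=C2\C(=O)N(N=C2C)c2cccc(Cl)c2)<-[P:3](C(C)C)(CC[P]1(C(C)C)C(C)C)C(C)C`.

B: The aryl ring of that ether carries a five-membered ring with two bonded nitrogens and a carbonyl, attached through a carbon-carbon double bond, and a chlorophenyl group sits on one of those nitrogens. What sits on the metal besides the alkene?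

A: At the start Cu4 holds bis(diisopropylphosphino)ethane. Its phosphorus atoms, P3 among them, close a five-membered ring with Cu4, and H4 is a hydride on Cu4.

B: How do I read the marks around copper?

A: Arrows in the drawing mark atoms through which ligands lend electrons to the metal, and arrows from neighbouring carbons stand for one side-on hold.

B: What kind of step is this?

A: The drawing shows an insertion of an alkene into a copper-hydrogen bond that leaves copper on the inner carbon.

B: Which atoms move?

A: As drawn, C1-H4 forms, and Cu4-H4 and Cu4-C1 break.

B: Which way does the hydride add, and who decided that?

A: The direction of addition was set by the drawing and not found by the calculation, and the direction that puts Cu4 on C1 is not part of this account.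

B: Does the hydride have another target in this molecule?

A: Whether the hydride would take another group of the molecule first was not examined.

B: Which spin state applies?

A: The complex was treated as a singlet at all three points.

B: Which method stands behind the shapes and energies?

A: The origin of the energies and coordinates is a neural network potential, OrbMol v2; OrbMol v2 imitates ωB97M-V/def2-TZVPD, and a small network taught at that level on similar steps corrected geometries and energies alike.

B: Take me through the shape at the outset and at the top.

A: Cu4-H4 is 1.60 Å at the outset and 1.61 Å at the top. Cu4-C1 passes from 2.17 Å at the outset to 2.08 Å at the top. At the outset C5-C1 is 1.36 Å, at the top 1.42 Å. C1-H4 reads 1.69 Å at the top. At the top Cu4-P3 reads 2.30 Å.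

B: And at the finish?

A: In the drawing, C1 is now a methyl group on C5, and the diphosphine still spans Cu4. Bond lengths at the end are not given, as too few were checked.

B: On to the energies.

A: Barriers count from the first minimum, in gas-phase electronic energy. The step climbs a barrier that comes to 8.6 kcal/mol. The barrier belongs to a single initial conformer.

B: Where does it end?

A: The step ends 18.7 kcal/mol below its start, and the product faces a barrier of 27.3 kcal/mol for the way back.

B: What does the scale leave out?

A: Zero-point energy is not part of the electronic energies, and a hydrogen moves in this step.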